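In `CCOC(C)(C)[C:6]#[CH:7]` the alkyne carbon C6 bears one substituent, a carbon that carries two methyl groups and an ethoxy group, and C7, the alkyne's other carbon, bears one hydrogen. In `C1CO[BH:2]O1` the boron atom B2 bears H2 and two oxygen atoms. Those oxygens belong to a ring of five members, closed by two methylene groups joined to each other. The step as a whole is drawn as `CCOC(C)(C)[C:6]#[CH:7].C1CO[BH:2]O1>>CCOC(C)(C)[C:6](=[CH2:7])[B:2]1OCCO1`. The step drawn here, read from left to right, is a hydroboration of an alkyne by a free monomeric borane, boron and hydrogen adding to one side over four centres.

The product side holds one molecule, the alkene `CCOC(C)(C)[C:6](=[CH2:7])[B:2]1OCCO1`. Two bonds form, C6-B2 and C7-H2, and one breaks, B2-H2. H2 passes from B2 to C7. C6-C7 is drawn as a triple bond in the alkyne and as a double bond in the product. In the product, C6 bears B2, C7 and the carbon with the ethoxy group, and it carries no hydrogen. C7 is a methylene end, with the former H2 as one of its two hydrogens. B2 has C6 in the place that H2 held, beside its two oxygen atoms.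

The energies are electronic, in the gas phase; the geometries come from B3LYP-D3(BJ)/def2-SVP and stay the same at both levels; by reaction energy is meant the difference between the separate, relaxed molecules of the two sides. From M06-2X/def2-TZVP to ωB97M-V/def2-TZVP this step's reaction energy goes from -47.3 kcal/mol to -49.1 kcal/mol; that is a shift of -1.8 kcal/mol. Over 155 counted steps of this class, the shift has its median at -1.9 kcal/mol; -2.3 kcal/mol to -1.5 kcal/mol holds eight of ten; this step, one of those counted, lies inside that span. With a further step of this class in hand, the reaction energy at ωB97M-V/def2-TZVP is estimated as the one at M06-2X/def2-TZVP less 1.9 kcal/mol; 0.4 kcal/mol is the margin (how far that span reaches from its median); the margin tells how well the one level can stand in for the other in this class, not how accurate either is. On this step: -47.3 kcal/mol less 1.9 kcal/mol gives -49.2 kcal/mol; at ωB97M-V/def2-TZVP the calculation gives -49.1 kcal/mol; the difference, 0.1 kcal/mol, is inside the margin; taken over unchanged, the value at M06-2X/def2-TZVP would lie 1.8 kcal/mol from the one at ωB97M-V/def2-TZVP.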